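`c1cncc([S@@+:5]([CH2-:9])[CH2:2][CH3:1])c1`

H1-C9, H1-C1 and C2-S5 are the bonds to watch as you read this reaction: `c1cncc([S@@+:5]([CH2-:9])[CH2:2][CH3:1])c1>>c1cncc([S:5][CH3:9])c1.[CH2:2]=[CH2:1]`. As drawn, from left to right, this step is an alpha',beta elimination of a free sulfonium ylide over five centres, the ylide carbon taking the beta hydrogen, giving an alkene and a sulfide. What is the molecule on the left? It has a six-membered ring holding one nitrogen atom, and S5 stands on a ring carbon with one ring carbon between it and that nitrogen. S5 carries a formal plus charge and bears two further carbons: C9, a methylene carbon with a formal minus charge, and C2, the methylene carbon of an ethyl group. C1 is the methyl end of that ethyl group, and H1 is one of its three hydrogens. What happens to the bonds you were given? H1-C1 and C2-S5 break, and H1-C9 forms. What is new on the right? C9 is now a methyl carbon on S5, which is neutral and bears the ring and C9 alone. C1-C2 rises to a double bond, and C1 and C2 each bear two hydrogens in ethene, the second product.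

The class here is one where one molecule passes through the saddle point; the barriers stand above the reactant at its lowest located minimum, and B3LYP-D3(BJ)/def2-SVP, gas phase, supplied energies, geometries and harmonic frequencies. The zero-point energy is the vibrational energy left at absolute zero; the saddle point's share less the starting point's is added to the electronic barrier. This step shows 12.3 kcal/mol as electronic barrier and 10.2 kcal/mol with zero-point energy, hence a correction of -2.1 kcal/mol. The class is counted over 62 steps: their median correction is -2.2 kcal/mol, and four in five of them fall between -2.4 kcal/mol and -1.9 kcal/mol; the step told here lies inside that range. Once 2.2 kcal/mol was taken off, the electronic barrier came within the margin, 0.3 kcal/mol, of the barrier with zero-point energy in at least four of five counted steps; estimate a further step likewise. On this step the rule predicts 10.1 kcal/mol, the calculation finds 10.2 kcal/mol, 0.1 kcal/mol away, inside the margin. With the geometries unchanged, a better level, ωB97M-V/def2-TZVP, gives this step an electronic barrier of 20.8 kcal/mol.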